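`COC(=O)[C:7]1=[C:8](C(F)(F)F)[CH2:2][S:3](=O)(=O)[CH2:4]1>>COC(=O)[C:7]([C:8](C(F)(F)F)=[CH2:2])=[CH2:4].O=[S:3]=O`

`CCC[C:7]1=[C:8](C(F)(F)F)[CH2:2][S:3](=O)(=O)[CH2:4]1>>CCC[C:7]([C:8](C(F)(F)F)=[CH2:2])=[CH2:4].O=[S:3]=O`

Taken from left to right as drawn, the one reaction is a cheletropic loss of sulfur dioxide from a 3-sulfolene to a diene and so is the other.

The one change is the group on C7: the methoxycarbonyl member has a methoxycarbonyl group there, bonded through its carbonyl carbon, and the propyl member has a propyl group, bonded through a methylene carbon. Left-hand side, in each member: one molecule, a five-membered ring holding a sulfur atom with two oxygens on it and one carbon-carbon double bond. The ring runs C7, C8, C2, S3, C4, and C4 closes it onto C7. C8-C7 is the ring double bond. Right-hand side, in each member: two separate molecules, an open-chain diene and sulfur dioxide. S3 is the sulfur of the sulfur dioxide. The diene chain runs C2, C8, C7, C4, with C2 and C4 as its methylene ends.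

The bond changes are the same in both members. C2-S3 breaks and C4-S3 breaks, so S3 has no bond to carbon left. C2-C8 rises to a double bond, C7-C4 rises to a double bond, and C8-C7 drops to a single bond.

On the left-hand side the group sits directly on C7, an atom whose own bonds change, and C7 is two bonds from S3 by way of C4. On the right-hand side it sits on the same C7, now an inner carbon of the diene, bonded to C8 and to the methylene end C4.

The reaction energies compared are electronic ones, for the gas phase; lower means more negative or less positive, and a lower member is named only where the two differ by more than 1.0 kcal/mol; one definition serves both members: right-hand side less left-hand side, taken between the separate, relaxed molecules of the two sides; the same structures, those optimised at B3LYP-D3(BJ)/def2-SVP, are used at both levels.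

The methoxycarbonyl member's reaction energy at B3LYP-D3(BJ)/def2-SVP amounts to 6.3 kcal/mol, the propyl member's to 10.1 kcal/mol; the methoxycarbonyl member's reaction energy is the lower of the two, by 3.8 kcal/mol.

At B3LYP-D3(BJ)/def2-TZVP, 11.3 kcal/mol is computed as the reaction energy of the methoxycarbonyl member, 14.4 kcal/mol as that of the propyl member; the difference comes to 3.1 kcal/mol, and the lower value belongs to the methoxycarbonyl member.

The propyl member's reaction energy less the methoxycarbonyl member's equals the energy of an exchange on paper, in which the propyl member's reaction runs forwards and the methoxycarbonyl member's backwards.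

On going from B3LYP-D3(BJ)/def2-SVP to B3LYP-D3(BJ)/def2-TZVP the reaction energy of the methoxycarbonyl member shifts by +5.0 kcal/mol, the one of the propyl member by +4.3 kcal/mol; the difference was +3.8 kcal/mol and becomes +3.1 kcal/mol: a change of 0.7 kcal/mol.

From 293 reactions of this class 397 pairs were formed and counted: this change of level shifts a reaction energy by 4.3 kcal/mol and the difference within a pair by 0.5 kcal/mol, median sizes; in eight pairs out of ten the difference changes by at most 1.1 kcal/mol; a lower member is named at B3LYP-D3(BJ)/def2-SVP in 300 pairs; at B3LYP-D3(BJ)/def2-TZVP that member stays lower in 274, gives way in none, and the call is too close in 26; this pair is part of that count.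

In the case of one more pair from this class, the difference at B3LYP-D3(BJ)/def2-SVP serves as the estimate at B3LYP-D3(BJ)/def2-TZVP, to within 1.1 kcal/mol eight times out of ten; the lower member stays the lower in 274 of 300 pairs that can be ranked; single reaction energies are shifted at least twice as much, 4.3 kcal/mol against 0.5 kcal/mol in the median; the 1.1 kcal/mol reflects how the differences scatter, not how accurate either level is.

This pair: a change of 0.7 kcal/mol in the difference, within the 1.1 kcal/mol that covers eight pairs in ten; the methoxycarbonyl member stays the lower member, at B3LYP-D3(BJ)/def2-SVP and at B3LYP-D3(BJ)/def2-TZVP.

How often such an estimate holds was counted on some computed cases of the class; for further cases it may hold less often.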